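The ring in which the bonds change holds five atoms at the saddle point of the reaction `CC[N+:7](=[CH2:2])[O-:9].CCC/[CH:6]=[CH:5]\C>>CCC[C@H:6]1[O:9][N:7](CC)[CH2:2][C@H:5]1C`: C2, N7, O9, C6 and C5. As drawn, from left to right, this step is a 1,3-dipolar cycloaddition of a nitrone to an alkene. In the left-hand molecule, C2 is a methylene end joined by a double bond to N7. N7 carries the positive formal charge and the ethyl group, and O9 carries the negative formal charge. In the alkene, C5 bears the methyl group and C6 bears the propyl group, drawn cis to each other. Two bonds form, C2-C5 and O9-C6. C2-N7 drops to a single bond, and C5-C6 drops to a single bond. The product, `CCC[C@H:6]1[O:9][N:7](CC)[CH2:2][C@H:5]1C`, is a saturated ring of five atoms in which O9 is bonded to N7 and C6. The transition state on this path is exo. The saddle point and the minima on both sides were optimised at B3LYP-D3(BJ)/def2-SVP, and every other level named here is a single point on those geometries. How high is the barrier on this path, and what reaction energy belongs to the step? What value does each further level assign to the same saddle point, and how far does that value lie from the one at the geometry's own level? Unless the sentence names something else, read every energy as electronic energy at B3LYP-D3(BJ)/def2-SVP in the gas phase and every barrier as measured from the separated molecules. The calculation gives a 6.9 kcal/mol barrier above the separated molecules, in electronic energy at B3LYP-D3(BJ)/def2-SVP in the gas phase. The step itself comes with a -31.3 kcal/mol reaction energy between the separate, relaxed molecules of the two sides, in electronic energy at B3LYP-D3(BJ)/def2-SVP in the gas phase.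

The first single point is B3LYP/def2-SVP, on the same basis set and with the dispersion term left out. The saddle point then stands at a 14.0 kcal/mol barrier above the separated molecules, in electronic energy at B3LYP/def2-SVP//B3LYP-D3(BJ)/def2-SVP in the gas phase. For the whole step, this single point yields a -25.0 kcal/mol reaction energy between the separate, relaxed molecules of the two sides, in electronic energy at B3LYP/def2-SVP//B3LYP-D3(BJ)/def2-SVP in the gas phase. The dispersion term has a number of its own: at B3LYP-D3(BJ)/def2-SVP, in electronic energy, the D3(BJ) dispersion term lowers the barrier, counted from the separated molecules, by 7.1 kcal/mol. The next level, ωB97X-D/def2-SVP, shares that basis set and brings another functional. Its single point places the saddle point at a 9.5 kcal/mol barrier above the separated molecules, in electronic energy at ωB97X-D/def2-SVP//B3LYP-D3(BJ)/def2-SVP in the gas phase. The two sides of the step stand apart by a -38.1 kcal/mol reaction energy between the separate, relaxed molecules of the two sides, in electronic energy at ωB97X-D/def2-SVP//B3LYP-D3(BJ)/def2-SVP in the gas phase. Against the geometry's own level, going from B3LYP-D3(BJ)/def2-SVP to ωB97X-D/def2-SVP//B3LYP-D3(BJ)/def2-SVP, in electronic energy in the gas phase, raises the barrier, counted from the separated molecules, by 2.6 kcal/mol.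

Two further levels bring a new functional and a new basis set at once. The first of them is PBE0-D3(BJ)/def2-TZVP. Here the saddle point stands at a 10.1 kcal/mol barrier above the separated molecules, in electronic energy at PBE0-D3(BJ)/def2-TZVP//B3LYP-D3(BJ)/def2-SVP in the gas phase. The step comes out with a -33.1 kcal/mol reaction energy between the separate, relaxed molecules of the two sides, in electronic energy at PBE0-D3(BJ)/def2-TZVP//B3LYP-D3(BJ)/def2-SVP in the gas phase. For the shift, going from B3LYP-D3(BJ)/def2-SVP to PBE0-D3(BJ)/def2-TZVP//B3LYP-D3(BJ)/def2-SVP, in electronic energy in the gas phase, raises the barrier, counted from the separated molecules, by 3.2 kcal/mol. The second is M06-2X/6-311+G(d,p). Its single point gives the saddle point an 11.1 kcal/mol barrier above the separated molecules, in electronic energy at M06-2X/6-311+G(d,p)//B3LYP-D3(BJ)/def2-SVP in the gas phase. The two sides of the step are separated by a -35.5 kcal/mol reaction energy between the separate, relaxed molecules of the two sides, in electronic energy at M06-2X/6-311+G(d,p)//B3LYP-D3(BJ)/def2-SVP in the gas phase. For this last shift, going from B3LYP-D3(BJ)/def2-SVP to M06-2X/6-311+G(d,p)//B3LYP-D3(BJ)/def2-SVP, in electronic energy in the gas phase, raises the barrier, counted from the separated molecules, by 4.2 kcal/mol.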